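We begin with the frontier orbital energies of the two molecules on our board, and we name them as we go: partner A is `[CH2-:9]/[N+:5](C)=[CH:1]\C(C)C`, which bears C1, N5 and C9, and partner B is `[CH2:3]=[N:6]CC#N`, which bears C3 and N6. A word on our energies before we read any: here the level is M06-2X/def2-TZVP//B3LYP-D3(BJ)/def2-SVP in the gas phase, energies are told in electronic energy and a barrier is measured from the separated molecules, save where something else is named. The transition state computed for this step is the exo one. Among the filled levels we take the HOMO of partner A at -4.1 eV at B3LYP-D3(BJ)/def2-SVP and the HOMO of partner B at -7.7 eV at B3LYP-D3(BJ)/def2-SVP. Among the empty levels we take the LUMO of partner A at 0.0 eV at B3LYP-D3(BJ)/def2-SVP and the LUMO of partner B at -0.9 eV at B3LYP-D3(BJ)/def2-SVP. Which filled level faces which empty level across the narrower gap? The gap from the HOMO of partner A to the LUMO of partner B at B3LYP-D3(BJ)/def2-SVP, 3.2 eV, is smaller than the gap from the HOMO of partner B to the LUMO of partner A at B3LYP-D3(BJ)/def2-SVP, 7.7 eV.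

Now let us write out the whole step as drawn: `CC(C)/[CH:1]=[N+:5](/C)[CH2-:9].N#CC[N:6]=[CH2:3]>>CC(C)[C@@H:1]1[N:5](C)[CH2:9][CH2:3][N:6]1CC#N`. As drawn, from left to right, this step is a 1,3-dipolar cycloaddition of an azomethine ylide to an imine.

Let us read the structures slowly. C1 carries the isopropyl group, N5 carries a methyl group, C9 is a methylene end, and N6 carries the cyanomethyl group. Two bonds form, C1-N6 and C9-C3, so a five-membered ring closes. C1-N5 drops to a single bond, and N6-C3 drops to a single bond. That leaves us with some open questions. How long are the new contacts at the saddle point? Which of them has come further? And which way does charge move?

The optimised saddle point has a single imaginary frequency of 219i cm-1, and it shows lengths of 2.74 Å for C1-N6 and 2.16 Å for C9-C3 at the transition state. Before we compare the two bonds, we fix our terms: by bond order is meant the Wiberg bond order in the IAO basis, by charge the IAO charge, at B3LYP-D3(BJ)/def2-SVP. The two contacts stand at C9-C3 with a bond order of 0.39 at the transition state and C1-N6 with a bond order of 0.19. C9-C3 has covered 35% of the way to its product bond order, and C1-N6 has covered 17% of the way to its product bond order. Along the path C9-C3 changes before C1-N6. Along the path the bonds change in one stage, and the transition state is early.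

For the charge, we look at one atom from each partner. The carbon end of partner A has -0.39 e on C9 at the reactant end of the path and then -0.29 e on C9 at the transition state. The nitrogen of partner B has -0.28 e on N6 at the reactant end of the path and then -0.39 e on N6 at the transition state.

What does it cost to bend each partner into its saddle-point shape? The electronic distortion energy of partner B at B3LYP-D3(BJ)/def2-SVP in the gas phase, 8.0 kcal/mol, is larger than that of partner A, 6.9 kcal/mol. Set against that cost, we find an electronic interaction energy of -22.2 kcal/mol between the two distorted partners at the transition state at B3LYP-D3(BJ)/def2-SVP in the gas phase.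

How high is the climb? Starting from the bound pair, the calculation gives a 4.7 kcal/mol barrier in electronic energy above the complex of the two partners at M06-2X/def2-TZVP//B3LYP-D3(BJ)/def2-SVP in the gas phase. Starting from the two molecules apart, we write down a -3.0 kcal/mol barrier in electronic energy above the separated molecules at M06-2X/def2-TZVP//B3LYP-D3(BJ)/def2-SVP in the gas phase. Counted from the separated molecules this barrier is negative: the two first bind to a complex 7.7 kcal/mol below them, and the saddle point still lies below where they started.

And where does the step end? The ring product stands at a reaction energy that comes to -63.7 kcal/mol in electronic energy between the separate, relaxed molecules of the two sides at M06-2X/def2-TZVP//B3LYP-D3(BJ)/def2-SVP in the gas phase.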